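Bonds to account for in `CO[Si](OC)(OC)[C:1](=[CH2:3])[CH2:6][Se@@:7](C)=[O:2]>>CO[Si](OC)(OC)[C:1]([CH2:3][O:2][Se:7]C)=[CH2:6]`: C3-O2 forms and C6-Se7 breaks. As drawn, from left to right, this step is a [2,3]-sigmatropic rearrangement of an allylic sulfoxide or selenoxide (the Mislow-Evans type).

The reactant is a selenoxide. Se7 bears a methyl group and O2, which is drawn double-bonded to it, and its remaining bond goes to the methylene carbon C6. Se7 is drawn as a stereocentre. C6 is joined to C1, the middle carbon of the allyl unit. C1 carries a trimethoxysilyl group through its silicon and is double-bonded to the terminal methylene carbon C3. The silicon therefore stands on neither of the two carbons that change partners.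

Three further drawn changes belong to the same step: C1-C6 rises to a double bond, C3-C1 drops to a single bond and Se7-O2 drops to a single bond. In the product, C3 is a methylene carbon bonded to C1 and O2, and O2 links it to Se7, which has the methyl group as its other partner. C6 is the terminal methylene carbon of the new alkene. At the saddle point the reacting atoms form a ring of five atoms: C3, C1, C6, Se7 and O2.

A solvent model enters by single points alone, on the geometries optimised in the gas phase; every barrier here is an electronic energy at B3LYP-D3(BJ)/def2-SVP; a barrier is counted from the reactant at its lowest located minimum. This step has a barrier of 11.3 kcal/mol in the gas phase and one of 12.2 kcal/mol in a conductor-like polarizable continuum model of toluene: the change of medium shifts the barrier by +0.9 kcal/mol. In the class as counted, 157 steps, the shifts centre on a median of +1.5 kcal/mol, with eight of ten inside +1.0 kcal/mol to +1.8 kcal/mol; this step belongs to those counted and lies below that span. If a further step of this class is in question, add 1.5 kcal/mol to its barrier in the gas phase to estimate the one in the conductor-like model of toluene; the margin that goes with the estimate is 0.5 kcal/mol, the span's greatest distance from the median; what the margin covers is the shift's spread among the counted steps, not a model's error. Worked through for this step, 11.3 kcal/mol plus 1.5 kcal/mol equals 12.8 kcal/mol, beside 12.2 kcal/mol computed in the conductor-like model of toluene, and that leaves 0.6 kcal/mol, outside the margin; the barrier in the gas phase, left as it is, lies 0.9 kcal/mol from the value computed in the conductor-like model of toluene.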